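The groups on and next to the reacting atoms can be read from the reaction as drawn, `C/[CH:5]=[CH:7]\N.[H]/N=[C:9](\N)[N:8](C)C>>[H]/N=[C:9](\N)[CH:7](N)[CH:5](C)[N:8](C)C`. On the left stand `C/[CH:5]=[CH:7]\N`, an enamine with a methyl group on C5 and an amino group on C7, and `[H]/N=[C:9](\N)[N:8](C)C`, a guanidine in which C9 carries three nitrogens: N8 with its two methyl groups, an amino nitrogen and an imino nitrogen. The steps classed with this one are steps that start from two molecules, taken from a public data set and computed anew; they share one pattern of bonds with it: a carbon-carbon bond forms, a carbon-nitrogen bond forms, a carbon-nitrogen bond breaks and a carbon-carbon double bond becomes a single bond. In the steps of one class the same bonds change and the same ones share an atom; the members have at most 10 non-hydrogen atoms. Here the carbon-carbon double bond is C7-C5, and each of its two carbons bears one hydrogen beside its substituent. N8 bears no hydrogen; its three bonds go to the two methyl carbons and to C9, and C9 bears no hydrogen either. The bond that breaks is N8-C9, between the dimethylamino nitrogen and the guanidine carbon. Two bonds form between the two molecules: C9-C7 links the guanidine carbon to the amino-bearing carbon of the enamine, and N8-C5 links the dimethylamino nitrogen to the methyl-bearing carbon. C7-C5 drops to a single bond. The reacting atoms C5, C7, C9 and N8 form a ring of four atoms at the saddle point. In the product `[H]/N=[C:9](\N)[CH:7](N)[CH:5](C)[N:8](C)C`, C7 bears a hydrogen, its amino group, C9 and C5, and C5 bears a hydrogen, its methyl group, N8 and C7: each of these two carbons has four different groups. Both barriers count from the separated molecules, at B3LYP-D3(BJ)/def2-SVP in the gas phase, with geometries and harmonic frequencies of that level; in this class two molecules meet at the saddle point. At absolute zero the vibrations still hold energy, the zero-point energy; its change up to the saddle point corrects the electronic barrier. With zero-point energy the barrier of this step reads 59.0 kcal/mol, in electronic energy 57.9 kcal/mol: they differ by the correction, +1.1 kcal/mol. The class is counted over 210 steps: their median correction is +1.1 kcal/mol, and four in five of them fall between +0.3 kcal/mol and +1.9 kcal/mol; the step told here lies inside that range. On a further step of the class add 1.1 kcal/mol to the electronic barrier and keep a margin of 0.8 kcal/mol: that held in at least four of five counted steps. For this step the sum is 59.0 kcal/mol, the computed barrier 59.0 kcal/mol: a gap of 0.0 kcal/mol, inside the margin.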